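`C[C:8](=O)[O:6]/[CH:1]=[C:4](/OC(F)(F)F)[C:5](C)=[O:9]>>C[C:8](=O)[O:9]/[C:5](C)=[C:4](/OC(F)(F)F)[CH:1]=[O:6]`

`C[C:8](=O)[O:6]/[CH:1]=[C:4](/CC#N)[C:5](C)=[O:9]>>C[C:8](=O)[O:9]/[C:5](C)=[C:4](/CC#N)[CH:1]=[O:6]`

The two reactions shown share their class: either one, taken from left to right as drawn, is a 1,5-shift of an acyl group between the two oxygens of an enol ester of a 1,3-dicarbonyl compound.

The trifluoromethoxy member and the cyanomethyl member share one frame: a chain of three carbons, C1, C4 and C5, with a methyl group on C5, and an acetyl group whose carbonyl carbon is C8. On the left-hand side of each reaction stands an enol acetate that is also a ketone: the acetyl group is on O6, O6 is on C1, and O9 is the ketone oxygen on C5. On the right-hand side stands an enol acetate that is also an aldehyde: the acetyl group is on O9, O9 is on C5, and O6 is the aldehyde oxygen on C1. The right-hand side has the new bond O9-C8, and O6-C8 is lost. C1-O6 and C5-C4 each rise to a double bond, while O9-C5 and C4-C1 each drop to a single bond. The one changed group stands on C4: a trifluoromethoxy group, joined through its oxygen, in the trifluoromethoxy member, and a cyanomethyl group, joined through its methylene carbon, in the cyanomethyl member. On both sides it sits on C4, itself an atom whose bonds change, and next to C1 and C5.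

Two reaction energies within 1.0 kcal/mol of each other are too close to call; otherwise the more negative one is named as the lower; the four numbers rest on the structures optimised in the gas phase; one definition serves both members: right-hand side less left-hand side, taken between the reactant and the product, each at its lowest located minimum; what is compared throughout is the electronic reaction energy at B3LYP-D3(BJ)/def2-SVP.

In the gas phase, 0.7 kcal/mol is computed as the reaction energy of the trifluoromethoxy member, 3.8 kcal/mol as that of the cyanomethyl member: a difference of 3.1 kcal/mol, and the trifluoromethoxy member lies lower.

Taken in a conductor-like polarizable continuum model of acetonitrile, the reaction energy is 1.8 kcal/mol in the trifluoromethoxy member's case and 3.6 kcal/mol in the cyanomethyl member's; the trifluoromethoxy member's reaction energy is the lower of the two, by 1.8 kcal/mol.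

Subtracting the trifluoromethoxy member's reaction energy from the cyanomethyl member's gives the energy of a formal exchange: the cyanomethyl member's reaction forwards, the trifluoromethoxy member's backwards.

The shifts from the gas phase to the conductor-like model of acetonitrile are +1.1 kcal/mol (the trifluoromethoxy member) and -0.2 kcal/mol (the cyanomethyl member); the difference reads +3.1 kcal/mol in the gas phase and +1.8 kcal/mol in the conductor-like model of acetonitrile and so changes by 1.3 kcal/mol.

From 222 reactions of this class 292 pairs were formed and counted: a reaction energy shifts by 0.2 kcal/mol in the median, a difference by 0.3 kcal/mol (sizes only); eight in ten differences change by 0.9 kcal/mol at most; for the 76 pairs that can be ranked in the gas phase, the ranking in the conductor-like model of acetonitrile is the same in 55, reversed in none and too close to call in 21; this pair is part of that count.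

On a further pair from this class, the difference in the gas phase is kept as the estimate in the conductor-like model of acetonitrile, with 0.9 kcal/mol either way covering eight cases out of ten; in 55 of the 76 ranked pairs the lower member stays the same; for a single reaction energy the median shift, 0.2 kcal/mol, is not above the 0.3 kcal/mol by which a difference changes; the counts compare one setting with the other and give no verdict on the continuum model.

Held against that rule, this pair's difference changes by 1.3 kcal/mol, outside the rule's 0.9 kcal/mol; in the gas phase as in the conductor-like model of acetonitrile, the lower reaction energy belongs to the trifluoromethoxy member.

How often such an estimate holds was counted on some computed cases of the class; for further cases it may hold less often.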